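In `O=[C:5]=[CH:2]Cl.O=[C:4]=[CH:8]Cl>>O=[C:5]1[C@@H:2](Cl)[C:4](=O)[C@@H:8]1Cl`, two bonds have to be made, C2-C4 and C5-C8, while C2-C5 drops to a single bond and C8-C4 drops to a single bond. As drawn, from left to right, this step is a [2+2] cycloaddition of two ketenes to a cyclobutane-1,3-dione. Both reactants are the same molecule, `O=C=CCl`, a ketene whose terminal carbon bears one chlorine and one hydrogen. In one molecule, C5 is the carbonyl carbon and C2 the chlorine-bearing end; in its partner, C4 is the carbonyl carbon and C8 the chlorine-bearing end. Each new bond joins the chlorine-bearing end of one molecule to the carbonyl carbon of the other. The product `O=[C:4]1[C@H:2](Cl)[C:5](=O)[C@H:8]1Cl` has a four-membered carbon ring in the sequence C5, C2, C4, C8. C5 and C4 stand opposite each other as ketone carbons, and C2 and C8 each carry one chlorine and one hydrogen and are drawn as stereocentres. A barrier is counted from the separated molecules; no structure was relaxed in a solvent model: each such model acts on the gas-phase geometries as they are; the barriers told here are electronic energies, all at B3LYP-D3(BJ)/def2-SVP. This step has a barrier of 11.0 kcal/mol in the gas phase and one of 8.0 kcal/mol in a conductor-like polarizable continuum model of toluene: a change of -3.0 kcal/mol. In the class as counted, 51 steps, the same change of medium shifts the barrier by -2.5 kcal/mol in the median, and by -3.5 kcal/mol to -1.7 kcal/mol in eight of ten; this step, itself counted, lies within that span. Where a further step of this class comes in, take 2.5 kcal/mol off its barrier in the gas phase to estimate the one in the conductor-like model of toluene; that estimate has a margin of 1.0 kcal/mol, the farthest that the span runs from its median; the margin is on the shift alone, not on how true the continuum model is. Worked through for this step, 11.0 kcal/mol less 2.5 kcal/mol equals 8.5 kcal/mol; the calculation in the conductor-like model of toluene gives 8.0 kcal/mol, and that leaves 0.5 kcal/mol, inside the margin; the barrier in the gas phase, left as it is, lies 3.0 kcal/mol from the value computed in the conductor-like model of toluene.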